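`Fc1cccc(-c2c[c:8]([O:6][CH2:10][CH:7]=[CH2:2])[cH:3][cH:5][cH:1]2)c1`

Notes to self on this step. The ring carbon C8 carries O6, and O6 carries the allyl chain: C10 is the methylene on oxygen, C7 the alkene methine, C2 the terminal methylene. C3, a ring carbon with a hydrogen, sits next to C8, and C5 and C1 continue the ring from there. The fluorophenyl group stands on the unlabelled ring carbon bonded to C1, so it is on no labelled atom.

As drawn, from left to right, this step is a Claisen-type [3,3]-sigmatropic rearrangement of an allyl vinyl or allyl aryl ether, sulfide or amine.

The reactant is `[CH2:2]=[CH:7][CH2:10][O:6][c:8]1[cH:3][cH:5][cH:1]c(-c2cccc(F)c2)c1` and the product `[CH2:10]=[CH:7][CH2:2][C@@H:3]1[CH:5]=[CH:1]C(c2cccc(F)c2)=C[C:8]1=[O:6]`. Comparing the two drawings, C3-C2 forms and O6-C10 breaks. C8-O6 rises to a double bond, C10-C7 rises to a double bond, and C7-C2 drops to a single bond. Within the ring, C3-C8 drops to a single bond, C3-C5 drops to a single bond, and C5-C1 rises to a double bond.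

The saddle point and the minima on both sides were optimised at B3LYP-D3(BJ)/def2-SVP in the gas phase, and every other level here is a single point on those geometries. At the saddle point six of the eight labelled atoms form a ring, in a boat shape, and a bond that changes lies outside it.

Open questions: how high is that saddle point at its own level, what reaction energy goes with it, and how far does each number differ at the other levels?

Unless something else is named, an energy here is an electronic energy at B3LYP-D3(BJ)/def2-SVP in the gas phase, and a barrier is counted from the reactant at its lowest located minimum. For this step the calculation gives a 38.3 kcal/mol barrier in electronic energy above the reactant at its lowest located minimum at B3LYP-D3(BJ)/def2-SVP in the gas phase. The step also carries a 10.7 kcal/mol reaction energy in electronic energy between the separate, relaxed molecules of the two sides at B3LYP-D3(BJ)/def2-SVP in the gas phase.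

One single point swaps the basis set and nothing else. That yields a 35.9 kcal/mol barrier in electronic energy above the reactant at its lowest located minimum at B3LYP-D3(BJ)/def2-TZVP//B3LYP-D3(BJ)/def2-SVP in the gas phase. Beside it stands a 9.6 kcal/mol reaction energy in electronic energy between the separate, relaxed molecules of the two sides at B3LYP-D3(BJ)/def2-TZVP//B3LYP-D3(BJ)/def2-SVP in the gas phase. Set against B3LYP-D3(BJ)/def2-SVP, B3LYP-D3(BJ)/def2-TZVP//B3LYP-D3(BJ)/def2-SVP lowers the barrier, counted from the reactant at its lowest located minimum, by 2.3 kcal/mol, both in electronic energy in the gas phase.

A new pair of levels starts here. The step there has a 47.3 kcal/mol barrier in electronic energy above the reactant at its lowest located minimum at M06-2X/6-31G(d)//B3LYP-D3(BJ)/def2-SVP in the gas phase. Paired with it is a 12.6 kcal/mol reaction energy in electronic energy between the separate, relaxed molecules of the two sides at M06-2X/6-31G(d)//B3LYP-D3(BJ)/def2-SVP in the gas phase. Set against B3LYP-D3(BJ)/def2-SVP, M06-2X/6-31G(d)//B3LYP-D3(BJ)/def2-SVP raises the barrier, counted from the reactant at its lowest located minimum, by 9.0 kcal/mol, both in electronic energy in the gas phase.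

The other member of that pair comes next. Now the saddle point stands at a 45.2 kcal/mol barrier in electronic energy above the reactant at its lowest located minimum at M06-2X/6-311+G(d,p)//B3LYP-D3(BJ)/def2-SVP in the gas phase. Next to it comes a 10.8 kcal/mol reaction energy in electronic energy between the separate, relaxed molecules of the two sides at M06-2X/6-311+G(d,p)//B3LYP-D3(BJ)/def2-SVP in the gas phase. Set against B3LYP-D3(BJ)/def2-SVP, M06-2X/6-311+G(d,p)//B3LYP-D3(BJ)/def2-SVP raises the barrier, counted from the reactant at its lowest located minimum, by 6.9 kcal/mol, both in electronic energy in the gas phase.

That leaves one more pair of levels. Its first single point gives a 46.8 kcal/mol barrier in electronic energy above the reactant at its lowest located minimum at ωB97X-D/def2-SVP//B3LYP-D3(BJ)/def2-SVP in the gas phase. With that goes a 9.8 kcal/mol reaction energy in electronic energy between the separate, relaxed molecules of the two sides at ωB97X-D/def2-SVP//B3LYP-D3(BJ)/def2-SVP in the gas phase. Set against B3LYP-D3(BJ)/def2-SVP, ωB97X-D/def2-SVP//B3LYP-D3(BJ)/def2-SVP raises the barrier, counted from the reactant at its lowest located minimum, by 8.5 kcal/mol, both in electronic energy in the gas phase.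

Last on the same geometries is the second member of that pair. The step carries a 44.7 kcal/mol barrier in electronic energy above the reactant at its lowest located minimum at ωB97X-D/def2-TZVP//B3LYP-D3(BJ)/def2-SVP in the gas phase. Alongside stands an 8.9 kcal/mol reaction energy in electronic energy between the separate, relaxed molecules of the two sides at ωB97X-D/def2-TZVP//B3LYP-D3(BJ)/def2-SVP in the gas phase. Set against B3LYP-D3(BJ)/def2-SVP, ωB97X-D/def2-TZVP//B3LYP-D3(BJ)/def2-SVP raises the barrier, counted from the reactant at its lowest located minimum, by 6.5 kcal/mol, both in electronic energy in the gas phase.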